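A: Take the bonds to be made and broken in `FC(F)(F)[C:7](=[CH2:9])[N-:1][N+:5]#[C:3]c1ccc(Br)cc1>>FC(F)(F)[C:7]1=[N:1][N:5]=[C:3](c2ccc(Br)cc2)[CH2:9]1`. C3-C9 forms, and the drawing marks none that breaks.

B: Only one new bond? What else differs between the two sides?

A: C7-C9 drops to a single bond. N1-C7 rises to a double bond. C3-N5 drops from a triple to a double bond.

B: And the atoms themselves, what do they carry?

A: C7 bears the trifluoromethyl group and C3 the bromophenyl group, while C9 is a methylene end. N1 holds the formal negative charge and N5 the positive one.

B: So C3 and C9 are the two ends of one open chain through C7, N1 and N5?

A: Yes, so a ring closes. The product `FC(F)(F)[C:7]1=[N:1][N:5]=[C:3](c2ccc(Br)cc2)[CH2:9]1` has a five-membered ring and carries no formal charges. The bromophenyl group stays on C3 and the trifluoromethyl group on C7 on both sides of the arrow, and the new ring holds C3, C9, C7, N1 and N5.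

A: The step drawn here, read from left to right, is a 1,5-electrocyclisation of an N-vinyl nitrile imine.

B: Then give me your terms before any numbers.

A: The level is B3LYP-D3(BJ)/def2-SVP in the gas phase, the energies are given in electronic energy and a barrier is counted from the minimum at the reactant end of the path, unless something else is named. Bond orders are Wiberg bond orders in the IAO basis.

B: Which atoms do I watch along the path?

A: C3 and C9. Once 25% of the stretch of the path in which the bonds change lies behind, the electronic energy at B3LYP-D3(BJ)/def2-SVP in the gas phase has come to 18.3 kcal/mol above the minimum at the reactant end of the path; C3-C9 measures 2.47 Å (bond order 0.25).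

B: Where does the transition state lie?

A: The transition state lies at 34% of the stretch of the path in which the bonds change.

B: How high does it stand?

A: The saddle point presents a 19.0 kcal/mol barrier above the minimum at the reactant end of the path, in electronic energy at B3LYP-D3(BJ)/def2-SVP in the gas phase. Beside it stands a 15.3 kcal/mol barrier above the minimum at the reactant end of the path, in electronic energy at ωB97M-V/def2-TZVP//B3LYP-D3(BJ)/def2-SVP in the gas phase.

B: How far has the bond change come at that saddle point?

A: Judged by how far the bond change has come at the transition state, 29% (under 40% early, over 60% late), the transition state is early; the per cent of the stretch says where it lies on the way, which is another measure.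

B: At what point of the stretch has C3-C9 come halfway?

A: C3-C9 has made half of its change by 50% of the stretch of the path in which the bonds change. Along the path the bonds change in one stage.

B: What separates C3 and C9 toward the close of the stretch?

A: Once 96% of the stretch of the path in which the bonds change lies behind, the electronic energy at B3LYP-D3(BJ)/def2-SVP in the gas phase has come to 18.1 kcal/mol below the minimum at the reactant end of the path; C3-C9 measures 1.68 Å (bond order 0.95). The point at 96% of that stretch is not the path's end: its energy stands 18.8 kcal/mol above the minimum at the product end of the path. The step as a whole comes to a -36.9 kcal/mol reaction energy between the minima at the two ends of the path, in electronic energy at B3LYP-D3(BJ)/def2-SVP in the gas phase. B3LYP-D3(BJ)/def2-SVP puts this step's reaction energy too high: on the same geometries ωB97M-V/def2-TZVP gives -48.0 kcal/mol.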